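`C[CH:5]=[CH2:9].NO[CH:1](N)[OH:8]`

I start with what is drawn. Propene, `[CH2:9]=[CH:5]C`, is the same in both reactions. Its partner is a tetrahedral carbon, C1, that carries H1, an amino group, the hydroxyl O8-H8 and one further oxygen substituent. That substituent is what varies: an aminooxy group in `NO[CH:1](N)[OH:8]`, a plain hydroxy group in `N[CH:1](O)[OH:8]`. It sits directly on C1, an atom that gives up a bond.

The bookkeeping next. C5-H1 forms and C9-H8 forms. H1-C1 breaks and H8-O8 breaks. C1-O8 rises to a double bond, and C5-C9 drops to a single bond. The reacting atoms make a ring of six at the transition state. The whole event for the aminooxy member is `C[CH:5]=[CH2:9].NO[CH:1](N)[OH:8]>>NO[C:1](N)=[O:8].C[CH2:5][CH3:9]`.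

What would the change do? The forecaster pictured H1 leaving like a hydride, with positive charge building on C1. It reasoned that a good lone-pair donor on C1 would bring the barrier down. The forecaster judged the hydroxy oxygen a strong donor. It thought that the nitrogen on the aminooxy oxygen would pull density away and weaken that oxygen's donation. The forecaster expected the reactant side to offset little of this. The hydroxy member should then have the lower barrier, by a small margin.

I need energies now: the level is ωB97M-V/def2-TZVP//B3LYP-D3(BJ)/def2-SVP in the gas phase and the energies are given in electronic energy, unless something else is named; a barrier is counted from the complex of the two partners. On the ordering, the blind forecast that the hydroxy member would have the lower barrier holds: the barrier in electronic energy above the complex of the two partners at ωB97M-V/def2-TZVP//B3LYP-D3(BJ)/def2-SVP in the gas phase for the hydroxy member, 38.3 kcal/mol, is lower than that for the aminooxy member, 40.7 kcal/mol. The blind forecast of 2.0 kcal/mol for the gap by which the hydroxy member would lie below the other, both barriers taken in electronic energy above the complex of the two partners at ωB97M-V/def2-TZVP//B3LYP-D3(BJ)/def2-SVP in the gas phase, came out 0.4 kcal/mol too small, which counts as a hit. Stated directly, the barrier in electronic energy above the complex of the two partners at ωB97M-V/def2-TZVP//B3LYP-D3(BJ)/def2-SVP in the gas phase of the aminooxy member lies 2.4 kcal/mol above that of the hydroxy member.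

Now the transition states, bond by bond. The group stands on C1. I ask about the hydrogen that leaves C1. Where it arrives, C5-H1 at the transition state of the aminooxy member, 1.48 Å, is longer than that bond at the transition state of the hydroxy member, 1.44 Å. I turn to the other hydrogen: C9-H8 at the transition state of the hydroxy member, 1.39 Å, is longer than that bond at the transition state of the aminooxy member, 1.35 Å. Within the aminooxy member, C9-H8 at the transition state of the aminooxy member, 1.35 Å, is shorter than C5-H1, 1.48 Å. Within the hydroxy member, C5-H1 at the transition state of the hydroxy member, 1.44 Å, is longer than C9-H8, 1.39 Å.

Progress of the bonds needs a definition: by bond order is meant the Wiberg bond order in the IAO basis, at B3LYP-D3(BJ)/def2-SVP. For the proton-side pair, H8-O8 and C9-H8 are about equally far along at the transition state of the aminooxy member, and H8-O8 and C9-H8 are about equally far along at the transition state of the hydroxy member. As for the place on the path, the transition state is central in both members. Beyond that, the two members are about the same in the H1-C1 distance, the mean share of their change in bond order that the four forming and breaking bonds have made and the synchronicity, all at the transition state.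

I finish with where the step ends: the reaction energy in electronic energy between the minima at the two ends of the path at ωB97M-V/def2-TZVP//B3LYP-D3(BJ)/def2-SVP in the gas phase for the hydroxy member, -39.3 kcal/mol, is lower than that for the aminooxy member, -34.1 kcal/mol.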